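The forecaster thought first of the two molecules on the left of the arrow and asked what each end of them would do. It had this drawing to go on: `O=C1CC[N+:7](=[CH2:9])[N-:3]1.N#CC[CH:1]=[CH2:4]>>N#CC[C@@H:1]1[N:3]2C(=O)CC[N:7]2[CH2:9][CH2:4]1`. The step drawn here, read from left to right, is a 1,3-dipolar cycloaddition of an azomethine imine to an alkene. Partner A is `[CH2:9]=[N+:7]1CCC(=O)[N-:3]1`, which bears N3, N7 and C9, and partner B is `[CH2:4]=[CH:1]CC#N`, which bears C1 and C4. Two bonds form, C9-C4 and N3-C1. C9-N7 drops to a single bond, and C4-C1 drops to a single bond too. As drawn, the product holds two five-membered rings that share a nitrogen-nitrogen bond.

What has to be settled before any figure can be guessed? The forecaster reasoned that C9 would be the electrophilic end of the dipole and N3 the nucleophilic end. It reasoned that the iminium carbon would be the most reactive site and that C4 would be the more accessible alkene carbon. The forecaster expected the carbon-carbon bond to be further on than the carbon-nitrogen bond, and it guessed a greater distance for the carbon-nitrogen bond. What about the height of the climb? The forecaster reasoned that the alkene was not electron-poor, so the main orbital interaction should get no strong help. It expected the compact ring of the dipole to add little to the cost. The forecaster inferred a figure for the barrier from these two points. And where on the path should the saddle point lie? The forecaster pictured both bonds still long against their final lengths and the dipole only partly deformed, and it judged the transition state to be early.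

A height means nothing until its terms are fixed. The level is ωB97M-V/def2-TZVP//B3LYP-D3(BJ)/def2-SVP in the gas phase, the energies are given in electronic energy with zero-point energy and a barrier is counted from the separated molecules, unless something else is named. For this step the calculation gives a barrier of 6.6 kcal/mol at ωB97M-V/def2-TZVP//B3LYP-D3(BJ)/def2-SVP in the gas phase, in electronic energy with zero-point energy, above the separated molecules. The blind forecast of 17.0 kcal/mol for the barrier in electronic energy with zero-point energy above the separated molecules at ωB97M-V/def2-TZVP//B3LYP-D3(BJ)/def2-SVP in the gas phase came out 10.4 kcal/mol too high.

How many stages does the climb take? The path runs in one stage. What, then, does the climb pay for? Reshaping the two molecules comes at a price, and the electronic distortion energy of partner A at B3LYP-D3(BJ)/def2-SVP in the gas phase, 13.8 kcal/mol, is larger than that of partner B, 8.4 kcal/mol. Against that price stands an electronic interaction energy of -22.3 kcal/mol between the two distorted partners at the transition state at B3LYP-D3(BJ)/def2-SVP in the gas phase. And what lies at the bottom of the other side? The step as a whole comes to a -43.1 kcal/mol reaction energy at ωB97M-V/def2-TZVP//B3LYP-D3(BJ)/def2-SVP in the gas phase, in electronic energy with zero-point energy, between the separate, relaxed molecules of the two sides.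

Energies say nothing yet about where the atoms stand, so the geometry has to be asked for directly. Take the carbon-carbon bond first. The optimised structure has C9-C4 measuring 2.16 Å at the transition state. The forecast of 2.20 Å for C9-C4 came out 0.04 Å too long, which counts as a hit. Now the carbon-nitrogen bond: the same structure has N3-C1 measuring 2.25 Å. The forecast of 2.40 Å for N3-C1 came out 0.15 Å too long, which counts as a hit. A distance needs a reference point, and the finished bonds supply it, with C9-C4 measuring 1.54 Å at the product end of the path and N3-C1 measuring 1.45 Å.

How far have the bonds come, then? Distances of different bond types are hard to compare, and a second measure is needed. By bond order is meant the Wiberg bond order in the IAO basis, by charge the IAO charge, at B3LYP-D3(BJ)/def2-SVP. The two bonds already present in the drawing count as well, with C9-N7 with a bond order of 1.37 at the transition state and C4-C1 with a bond order of 1.54. For the new bonds, C9-C4 has made 41% of its change in bond order, and N3-C1 has made 29% of its change in bond order. One figure for the pair is a synchronicity of 0.83 at the transition state. The two forming bonds have made 35% of their change in bond order on average at the transition state. The blind forecast that the transition state would be early holds: the transition state is early.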